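Which bonds have to be made and broken in `Cc1cc([c:5](c2c1CC(C)(C)[C@H]2NC(=O)Cn1cncc1)[O-:6])C.[CH3:8][Br:9]>>O=C(Cn1ccnc1)N[C@H]1c2[c:5]([O:6][CH3:8])c(cc(C)c2CC1(C)C)C.[Br-:9]`? O6-C8 is a new bond and C8-Br9 breaks. The formal negative charge stands on O6 in the reactant and on Br9 in the product. In kind, the step is a halide displacement at carbon by an aryloxide.

Before any number can be called the barrier, what has to be known? Which kind of energy is meant, and above what is it counted? Does the answer change with either choice?

For what comes next, gas-phase electronic energy is meant, counted from the isolated molecules, where nothing else is named. OrbMol v2 (a neural network potential) yielded structures and energies. The saddle point carries a barrier of 6.7 kcal/mol in electronic energy above the isolated molecules. One starting conformer lies behind the barrier.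

What becomes of that number once the vibrations enter? The treatment of low modes after Grimme gives each vibration an entropy between that of a harmonic oscillator and that of a free rotor, closer to the rotor the softer the vibration, while zero-point energy and enthalpy stay harmonic. Free energy (1 atm, 298 K, low modes after Grimme) in place of electronic energy raises the barrier from the separated molecules by 11.9 kcal/mol. The same saddle point then carries a barrier of 18.6 kcal/mol in free energy above the isolated molecules.

Is the number for two molecules apart the one to quote? What has to be known next is how the barrier reads when the two partners are taken as the pair they form. Taken that way, the saddle point has a barrier of 15.0 kcal/mol in electronic energy above the two partners' complex. Counting from the complex of both partners instead of the isolated molecules puts 8.3 kcal/mol on the electronic barrier. In free energy the same reference gives a barrier of 15.9 kcal/mol in free energy above the partners' complex. The potential aims to copy ωB97M-V in def2-TZVPD.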